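Two methyl groups sit on or next to the reacting atoms of `[H]/[N:2]=[CH:5]/C.[H]/N=[N:6]/[CH3:7]>>[H]/N=[N:6]\[NH:2][CH:5](C)[CH3:7]`: one stands on C5 of the imine, and the other, C7, is itself a reacting atom and stands on N6 of the diazene. The class of this step gathers steps that start from two molecules, drawn from a public data set and recomputed alike, in each of which, as here, a carbon-carbon bond forms, a nitrogen-nitrogen bond forms, a carbon-nitrogen bond breaks and a carbon-nitrogen double bond becomes a single bond. The class takes in which changing bonds share an atom and leaves out all else in a structure; in size the members go up to 10 non-hydrogen atoms.

The imine is ethanimine: C5 carries its methyl group and one hydrogen, and N2, at the other end of the double bond, carries one hydrogen. The diazene is methyldiazene: N6 carries C7 and is double-bonded to a terminal nitrogen that bears one hydrogen. Neither reactant carries a formal charge, and neither holds a ring. The N6-C7 bond breaks and C7 is carried over to C5, where the new C7-C5 bond forms; the new N6-N2 bond forms between the two nitrogens, and C5-N2 drops to a single bond. At the saddle point the reacting atoms N2, C5, C7 and N6 form a ring of four atoms. The product holds a chain of three nitrogens, running from the terminal nitrogen through N6 to N2. N2 now bears one hydrogen and an isopropyl group, C5 bears two methyl groups and one hydrogen, and N6 bears no carbon.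

Both barriers are electronic energies in the gas phase, counted from the separated molecules, on geometries from B3LYP-D3(BJ)/def2-SVP. Between M06-2X/def2-TZVP and ωB97M-V/def2-TZVP this step's barrier moves by +0.4 kcal/mol: from 79.1 kcal/mol to 79.5 kcal/mol. Its class, 44 steps computed alike, has a median of -1.7 kcal/mol for that change, with eight of ten from -2.5 kcal/mol to -0.9 kcal/mol: this step lies over the upper end of that span. The barrier at ωB97M-V/def2-TZVP of a next step computed alike is estimated by its barrier at M06-2X/def2-TZVP with the class's median added, give or take 0.8 kcal/mol: of the steps counted, eight of ten or more bear that out. If nothing is added, this step's barrier at M06-2X/def2-TZVP is 0.4 kcal/mol off the one at ωB97M-V/def2-TZVP; adding the median gives 77.4 kcal/mol and leaves 2.1 kcal/mol: outside the allowance; for this one step adding the median widens the miss. This step is one of the 44 steps counted.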